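`O=[c:6]1[o:2][n:4][c:3](-[c:8]2ccccc2Br)[o:5]1`

A bromophenyl group sits on C3 through its ring carbon C8, with the bromine on the aryl carbon next to C8, and a carbonyl oxygen sits on C6: `O=[c:6]1[o:2][n:4][c:3](-[c:8]2ccccc2Br)[o:5]1>>O=[C:6]=[O:2].Brc1cccc[c:8]1[N:4]=[C:3]=[O:5]`. The step drawn here, read from left to right, is a loss of carbon dioxide from a dioxazolone to an isocyanate (the Lossen type). The left side is one molecule, `O=[c:6]1[o:2][n:4][c:3](-[c:8]2ccccc2Br)[o:5]1`, with a five-membered ring of two carbons, two oxygens and one nitrogen. The right side has two molecules: carbon dioxide, `O=[C:6]=[O:2]`, and the bromophenyl isocyanate, `[O:5]=[C:3]=[N:4][c:8]1ccccc1Br`. No hydrogen sits on any of the reacting atoms. In the ring, O2 links N4 to C6, and O5 links C3 to C6. N4-O2 breaks and C6-O5 breaks, which opens the ring at two places. C6 ends up in carbon dioxide, with O2 and the carbonyl oxygen as its two oxygens, and O2-C6 rises to a double bond. The aryl group changes its point of attachment: C8-C3 breaks and C8-N4 is the new bond, so C8 is bonded to carbon on the left side and to nitrogen on the right. The bromine stands ortho to that nitrogen in the isocyanate. At the far end of the isocyanate, C3-O5 rises to a double bond. Energies, geometries and harmonic frequencies alike come from B3LYP-D3(BJ)/def2-SVP, gas phase; the class is one in which one molecule becomes two; the two reaction energies told here are taken between the separate, relaxed molecules of the two sides, as the product side's energy less the reactant side's; each species counts as an ideal gas at 1 atm, 298.15 K. A correction of -13.6 kcal/mol leads from this step's reaction energy of -46.3 kcal/mol in electronic energy to -59.9 kcal/mol in free energy. One molecule ends as two, so vibration has turned into free motion: the entropy term alone comes to -12.3 kcal/mol; zero-point energy and thermal enthalpy make up the other -1.3 kcal/mol of the correction. Over 8,144 computed steps of every class in which one molecule becomes two (up to 24 non-hydrogen atoms), the correction has a median of -15.1 kcal/mol, and four in five lie between -17.1 kcal/mol and -13.3 kcal/mol; where no class is known, take 15.1 kcal/mol off the electronic reaction energy and keep a margin of 2.0 kcal/mol. The margin is too narrow for some kinds of splitting, though, which take off about 18 kcal/mol. Among 256 counted steps of this class the median correction is -14.1 kcal/mol; -14.6 kcal/mol to -13.7 kcal/mol holds four in five; the step told here stands over that range. To estimate the reaction energy in free energy of a further step of this class, take 14.1 kcal/mol off its electronic reaction energy and allow 0.5 kcal/mol (how far that range reaches from its median); both margins are on the correction between the two kinds of energy, neither on the level's own error. Here the rule by the count of molecules yields -61.4 kcal/mol and the calculation -59.9 kcal/mol: a gap of 1.5 kcal/mol, inside that rule's margin of 2.0 kcal/mol. By the class's median, -46.3 kcal/mol less 14.1 kcal/mol, the estimate for this step is -60.4 kcal/mol: a gap of 0.5 kcal/mol to the computed -59.9 kcal/mol, inside the class's margin of 0.5 kcal/mol; here the class's rule comes nearer; since the class's margin is the longer side of the class's range, a step beyond the end nearer the median can still lie inside that margin.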